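Start with the groups that sit on the reacting atoms, and read them off the drawing: `C/[N:6]=[N+:2](\C)[N-:5]C(=O)C(F)(F)F.C[C:1](C)=[CH2:9]>>C[N:6]1[N:2](C)[N:5](C(=O)C(F)(F)F)[CH2:9][C:1]1(C)C`. As drawn, from left to right, this step is a 1,3-dipolar cycloaddition of an azimine to an alkene.

What do you see on the left-hand side? The first molecule holds a chain of three nitrogens. N6 carries a methyl group and is drawn with a double bond to N2, which carries a methyl group of its own and the formal positive charge. N5 bears the formal negative charge, and you find a trifluoroacetyl group on it: a carbonyl carbon with a trifluoromethyl group attached. And the second molecule? That is isobutene. C1 carries two methyl groups, and C9 is a methylene end with two hydrogens.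

Now turn to the right-hand side. You find one molecule there, a triazolidine, with a five-membered ring of three nitrogens and two carbons, and with no formal charge on any atom.

Which bonds are new? N6-C1 forms, and N5-C9 forms. Look at what each new bond joins. N6-C1 links the methyl-bearing nitrogen to the carbon with two methyl groups. N5-C9 links the nitrogen with the trifluoroacetyl group to the methylene carbon.

Which bonds are gone? You lose two double bonds as drawn, and no atom parts from its partner. N6-N2 drops to a single bond. C1-C9 drops to a single bond as well.

A reaction energy is the difference between the separate, relaxed molecules of the two sides; the geometries come from B3LYP-D3(BJ)/def2-SVP and stay the same at both levels; the comparison is of electronic energies in the gas phase. This step's reaction energy is -44.6 kcal/mol at B3LYP-D3(BJ)/def2-SVP and -33.0 kcal/mol at B3LYP-D3(BJ)/def2-TZVP, a shift of +11.6 kcal/mol. Over 232 counted steps of this class, the shift has its median at +10.0 kcal/mol; +8.5 kcal/mol to +11.5 kcal/mol holds eight of ten; this step is among those counted and lies over that span. For a further step in this class, add 10.0 kcal/mol to its reaction energy at B3LYP-D3(BJ)/def2-SVP to estimate the one at B3LYP-D3(BJ)/def2-TZVP, allowing 1.5 kcal/mol (how far that span reaches from its median); it is the shift's spread that the margin measures: how near either level comes to the true value is another matter. This step by the rule: -44.6 kcal/mol plus 10.0 kcal/mol comes to -34.6 kcal/mol, against -33.0 kcal/mol at B3LYP-D3(BJ)/def2-TZVP; the two values lie 1.6 kcal/mol apart, outside the margin. With the geometries unchanged, a better level, ωB97M-V/def2-TZVP, gives this step a reaction energy of -45.0 kcal/mol.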